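I start with what is drawn: `c1cc[n:6]cc1.C=CC[CH2:4][Br:8]>>C=CC[CH2:4][n+:6]1ccccc1.[Br-:8]`. On the left stand two neutral molecules. One is pyridine, a six-membered ring with one nitrogen. That nitrogen is N6, and it carries no substituent. Each of its two ring neighbours bears one hydrogen. The other molecule is a four-carbon chain. C4 sits at one end, with two hydrogens and Br8 on it. The double bond lies at the far end of the chain, and one further methylene carbon separates it from C4. On the right stand a cation and an anion. N6 now carries the chain and a formal positive charge, and Br8 is bromide. N6-C4 forms. C4-Br8 breaks.

As drawn, from left to right, this step is a Menshutkin-type alkylation of an azine at nitrogen by an alkyl halide.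

What should one expect from these structures? The forecaster reasoned that C4 would act like an unbranched primary carbon. It judged the vinyl group too remote to conjugate with the changing bonds. It expected bromide to be a good leaving group. It expected pyridine to be a moderate nucleophile. The forecaster thought that the medium would stabilise the charge-separated transition state. From these points it guessed a value for the barrier. It expected the reaction to release energy because the new carbon-nitrogen bond and the solvation of both ions should outweigh the lost carbon-bromine bond and the cost of charge separation.

I need a convention before I touch any number. Energies are given in electronic energy at ωB97M-V/def2-TZVP//B3LYP-D3(BJ)/ma-def2-SVP (with p functions on hydrogen) in a conductor-like polarizable continuum model of acetonitrile, unless something else is named, and a barrier is counted from the separated molecules; the geometries were optimised in that medium too.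

I begin with the bare electronic barrier. The calculation gives a 16.4 kcal/mol barrier in electronic energy above the separated molecules at ωB97M-V/def2-TZVP//B3LYP-D3(BJ)/ma-def2-SVP (with p functions on hydrogen) in a conductor-like polarizable continuum model of acetonitrile. The blind forecast of 22.0 kcal/mol for the barrier in electronic energy above the separated molecules at ωB97M-V/def2-TZVP//B3LYP-D3(BJ)/ma-def2-SVP (with p functions on hydrogen) in a conductor-like polarizable continuum model of acetonitrile came out 5.6 kcal/mol too high.

I go on one kind of energy at a time. With zero-point energy included, I read a 16.7 kcal/mol barrier in electronic energy with zero-point energy above the separated molecules at ωB97M-V/def2-TZVP//B3LYP-D3(BJ)/ma-def2-SVP (with p functions on hydrogen) in a conductor-like polarizable continuum model of acetonitrile. Enthalpy brings a 17.0 kcal/mol barrier in enthalpy above the separated molecules at ωB97M-V/def2-TZVP//B3LYP-D3(BJ)/ma-def2-SVP (with p functions on hydrogen) in a conductor-like polarizable continuum model of acetonitrile. Free energy is the next stop, and the harmonic treatment yields a 26.4 kcal/mol barrier in free energy (harmonic, 1 atm) above the separated molecules at ωB97M-V/def2-TZVP//B3LYP-D3(BJ)/ma-def2-SVP (with p functions on hydrogen) in a conductor-like polarizable continuum model of acetonitrile.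

The low modes need a word. The treatment after Grimme gives each vibration an entropy between that of a harmonic oscillator and that of a free rotor, closer to the rotor the softer the vibration, while zero-point energy and enthalpy stay harmonic. With that treatment I have a 28.2 kcal/mol barrier in free energy (low modes after Grimme, 1 atm) above the separated molecules at ωB97M-V/def2-TZVP//B3LYP-D3(BJ)/ma-def2-SVP (with p functions on hydrogen) in a conductor-like polarizable continuum model of acetonitrile. Changing the standard state gives a 24.5 kcal/mol barrier in free energy (harmonic, 1 M) above the separated molecules at ωB97M-V/def2-TZVP//B3LYP-D3(BJ)/ma-def2-SVP (with p functions on hydrogen) in a conductor-like polarizable continuum model of acetonitrile and a 26.3 kcal/mol barrier in free energy (low modes after Grimme, 1 M) above the separated molecules at ωB97M-V/def2-TZVP//B3LYP-D3(BJ)/ma-def2-SVP (with p functions on hydrogen) in a conductor-like polarizable continuum model of acetonitrile.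

Now I keep the structures and change the functional. On the geometries optimised at B3LYP-D3(BJ)/ma-def2-SVP (with p functions on hydrogen), the saddle point's and those of the minima on both sides, the barrier in electronic energy above the separated molecules in a conductor-like polarizable continuum model of acetonitrile comes to 11.1 kcal/mol at B3LYP-D3(BJ)/ma-def2-SVP (with p functions on hydrogen), 17.1 kcal/mol at M06-2X/def2-TZVP, 14.9 kcal/mol at PBE0-D3(BJ)/def2-TZVP, 17.0 kcal/mol at ωB97X-D/def2-TZVP and 16.4 kcal/mol at ωB97M-V/def2-TZVP.

The medium is my last variable, and I take its shifts one at a time. Going from the gas phase to a conductor-like polarizable continuum model of dichloromethane at B3LYP-D3(BJ)/ma-def2-SVP (with p functions on hydrogen), both on the geometries optimised in a conductor-like polarizable continuum model of acetonitrile, in electronic energy, lowers the barrier, counted from the separated molecules, by 4.5 kcal/mol. Next, going from the gas phase to a conductor-like polarizable continuum model of acetonitrile at B3LYP-D3(BJ)/ma-def2-SVP (with p functions on hydrogen), both on the geometries optimised in a conductor-like polarizable continuum model of acetonitrile, in electronic energy, lowers the barrier, counted from the separated molecules, by 5.2 kcal/mol. Then, going from the gas phase to a conductor-like polarizable continuum model of water at B3LYP-D3(BJ)/ma-def2-SVP (with p functions on hydrogen), both on the geometries optimised in a conductor-like polarizable continuum model of acetonitrile, in electronic energy, lowers the barrier, counted from the separated molecules, by 5.3 kcal/mol.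

Where does the step lead? The path has a reaction energy of -22.5 kcal/mol in electronic energy between the minima at the two ends of the path at ωB97M-V/def2-TZVP//B3LYP-D3(BJ)/ma-def2-SVP (with p functions on hydrogen) in a conductor-like polarizable continuum model of acetonitrile. The geometry's own level gives a reaction energy of -26.5 kcal/mol in electronic energy between the minima at the two ends of the path at B3LYP-D3(BJ)/ma-def2-SVP (with p functions on hydrogen) in a conductor-like polarizable continuum model of acetonitrile. The two sides show a reaction energy of -19.1 kcal/mol in electronic energy between the separate, relaxed molecules of the two sides at ωB97M-V/def2-TZVP//B3LYP-D3(BJ)/ma-def2-SVP (with p functions on hydrogen) in a conductor-like polarizable continuum model of acetonitrile. The blind forecast of -6.0 kcal/mol for the reaction energy in electronic energy between the separate, relaxed molecules of the two sides at ωB97M-V/def2-TZVP//B3LYP-D3(BJ)/ma-def2-SVP (with p functions on hydrogen) in a conductor-like polarizable continuum model of acetonitrile came out 13.1 kcal/mol too high.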